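In `C[S@:5](=[O:3])[CH2:8]/[CH:9]=[CH:1]/C(F)F>>C[S:5][O:3][C@H:1](C(F)F)[CH:9]=[CH2:8]`, the groups on and next to the reacting atoms can be read off directly: a methyl group sits on S5, and a difluoromethyl group sits on C1, the far end of the carbon chain. The reactant is an open chain in which S5 also bears the oxygen O3 and the methylene carbon C8. C8 is joined to C9, and C9 stands in a double bond to C1, with one hydrogen on each of these two alkene carbons. At the transition state, O3, S5, C8, C9 and C1 form a ring of five atoms. In this step the C1-O3 bond forms and the C8-S5 bond breaks. C1-C9 drops to a single bond, C9-C8 rises to a double bond, and S5-O3 drops to a single bond. In the product, O3 links S5 to C1, C1 is a stereocentre bearing O3, a hydrogen, C9 and the difluoromethyl group, and C8 is a terminal methylene end.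

As drawn, this reaction is a [2,3]-sigmatropic rearrangement of an allylic sulfoxide or selenoxide (the Mislow-Evans type); a card (a summary in numbers, counted over reactions of one class) of that class is counted over 32 such reactions that we have computed ourselves; these reactions all start from allyl methyl sulfoxide, an allyl methyl sulfoxide with a group on the middle carbon, an (E) group on the far end carbon or two methyl groups on the far end carbon of the allyl part, or a sulfoxide with an unsubstituted allyl group and a carbon group other than methyl on sulfur; each holds 6 to 11 non-hydrogen atoms in all. A barrier counts from the minimum at the reactant end of the path; all energies are electronic, at ωB97M-V/def2-TZVP//B3LYP-D3(BJ)/def2-SVP in the gas phase. The barriers on the card centre on a median of 25.6 kcal/mol and, for eight of ten, stay between 23.8 kcal/mol and 28.6 kcal/mol. The card checks itself: one member is left out and estimated by the median of the rest, and so each in turn; the mean miss is 1.6 kcal/mol, and 75% of the members are met within two kcal/mol. Left out in its turn, this reaction is given 25.6 kcal/mol. The barrier that the calculation finds for this reaction is 24.7 kcal/mol. This reaction's barrier falls inside the span of eight of ten of the card's barriers. The estimate stands 0.9 kcal/mol too high, which is smaller than the 1.6 kcal/mol that the card errs by on the mean. At the saddle point, for C1-O3 the card's middle eight tenths run from 2.02 Å to 2.12 Å, the card's estimate is 2.07 Å, the calculated length 2.05 Å; for C8-S5 the card's middle eight tenths run from 2.42 Å to 2.54 Å, the card's estimate is 2.48 Å, the calculated length 2.50 Å.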